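`C/[CH:2]=[N+:1](/C)[O-:5].N#C/[CH:4]=[CH:3]\C#N`

What does exchanging the group on C2 of the dipole, methyl for 2-thienyl, do to the barrier of its ring closure with a dicyano alkene, and what differs at the transition state?

The single change sits on C2. The methyl member is `C/[CH:2]=[N+:1](/C)[O-:5].N#C/[CH:4]=[CH:3]\C#N>>C[C@@H:2]1[N:1](C)[O:5][C@H:3](C#N)[C@@H:4]1C#N`, and the 2-thienyl member is `C/[N+:1]([O-:5])=[CH:2]/c1cccs1.N#C/[CH:4]=[CH:3]\C#N>>C[N:1]1[O:5][C@@H:3](C#N)[C@@H:4](C#N)[C@H:2]1c1cccs1`. The alkene `N#C/[CH:4]=[CH:3]\C#N` is the partner in both, with one cyano group on C3 and one on C4, and N1 carries its own methyl group in both. C2 is itself a reacting atom: C2-C4 forms there, and at the other end of the dipole O5-C3 forms. The product ring has five atoms. C2-N1 drops to a single bond, and C4-C3 drops to a single bond. The varied group therefore stands directly on an atom that gains a bond.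

That leaves four questions. What happens to the barrier? How far have the new bonds come at the transition state? How evenly do they change? Where does the step end?

For the energies, the setting, unless another is named: electronic energy, ωB97M-V/def2-TZVP//B3LYP-D3(BJ)/def2-SVP, the gas phase, with a barrier measured from the complex of the two partners. In the calculation, going from the methyl member to the 2-thienyl member raises the barrier in electronic energy above the complex of the two partners at ωB97M-V/def2-TZVP//B3LYP-D3(BJ)/def2-SVP in the gas phase by 4.9 kcal/mol, from 15.8 kcal/mol to 20.7 kcal/mol.

Now the two transition states. The optimised structure is exo in the methyl member, with the reacting atoms in a ring of five atoms, and it is exo in the 2-thienyl member. For the bonds and atoms below, the charges are IAO charges and the bond orders are of Wiberg's kind, in the IAO basis, at B3LYP-D3(BJ)/def2-SVP.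

How far have C2-C4 and O5-C3 come between them? The mean share of their change in bond order that the two forming bonds have made at the transition state of the 2-thienyl member, 51%, is larger than that at the transition state of the methyl member, 44%. And how evenly do these two bonds change? The synchronicity at the transition state of the methyl member, 0.97, is larger than that at the transition state of the 2-thienyl member, 0.91, and the transition state is central in both members.

Next come the reacting atoms. C3 is the alkene carbon that receives O5. The charge on C3 at the transition state of the methyl member, -0.09 e, is more negative than that at the transition state of the 2-thienyl member, -0.06 e. At the remaining atoms, the two members are about the same in the charge on C2, the charge on O5 and the charge on C4, all at the transition state.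

Then the far end of the path, the closed ring. There, the reaction energy in electronic energy between the minima at the two ends of the path at ωB97M-V/def2-TZVP//B3LYP-D3(BJ)/def2-SVP in the gas phase for the methyl member, -19.7 kcal/mol, is lower than that for the 2-thienyl member, -10.2 kcal/mol.

The level of the geometries supplies a second pair of barriers. The calculation yields a barrier for the methyl member of 14.1 kcal/mol in electronic energy above the complex of the two partners at B3LYP-D3(BJ)/def2-SVP in the gas phase, alongside a barrier for the 2-thienyl member of 21.1 kcal/mol in electronic energy above the complex of the two partners at B3LYP-D3(BJ)/def2-SVP in the gas phase.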